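Here is the problem as it is set. Take the step `[H]/N=[C:4](/[NH2:1])[CH2:8][C:5](C=O)=[CH2:6]>>O=C[C:5]([CH3:6])=[CH2:8].N=[C:4]=[NH:1]`, in which one reactant gives two products. How high is the barrier, and how long are C6-H1, N1-H1 and C8-C4 at the transition state? The convention for the answer comes next. The saddle point and the energies are the RGD1 data set's: electronic energies at B3LYP-D3/TZVP in the gas phase, each side as the set optimised it, each molecule on its own. The set assigned the saddle point to this reaction with a trained classifier and reports no path followed from it at a DFT level. Bond orders (Wiberg, IAO basis) and IAO charges are ours, at B3LYP-D3(BJ)/def2-SVP on the set's geometries.

Now the solution, and you begin with the drawn structures. Which bonds change? In the reactant H1 sits on N1, and C4 is bonded to the methylene carbon C8. In the products the former H1 sits on C6, so C6-H1 forms and N1-H1 breaks. The two products are separate molecules, so C8-C4 breaks. What else do the drawings show? C8-C5 rises to a double bond, C5-C6 drops to a single bond, and C4-N1 rises to a double bond. Count the reacting atoms N1, H1, C6, C5, C8 and C4: at the transition state they form a ring of six atoms.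

How high would you put the barrier with no computer at hand? The forecaster reasoned that the cost should come mainly from cleaving a carbon-carbon single bond that it mistakenly took to carry no special weakening, though the bond is in fact weakened by being allylic. It thought that the nitrogen in the ring and the conjugating aldehyde group would ease this somewhat. Where would the hydrogen sit? The forecaster expected H1 a little closer to nitrogen than to carbon, with the forming bond to carbon still long.

Now to the numbers. The climb comes out as a barrier of 60.9 kcal/mol above the reactant. On the height, the blind forecast of 42.0 kcal/mol for the barrier lies 18.9 kcal/mol under the calculated value. What about the other side? The products give a reaction energy of 19.1 kcal/mol. The way back has a 41.8 kcal/mol reverse barrier above the separate products.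

And the geometry? The optimised saddle point has lengths of 1.33 Å for C6-H1 and 1.37 Å for N1-H1 and 2.10 Å for C8-C4 at the transition state. For the bond to carbon, the forecast of 1.42 Å for C6-H1 is 0.09 Å longer than the calculated value and counts as a hit. The forecast of 1.28 Å for N1-H1 is 0.09 Å shorter than the calculated value and counts as a hit. How far has each bond come? In bond order, C6-H1 has made 51% of its change in bond order, N1-H1 has made 56% of its change in bond order, and C8-C4 has made 58% of its change in bond order.

Answer: a barrier of 60.9 kcal/mol above the reactant at B3LYP-D3/TZVP; C6-H1 at 1.33 Å and N1-H1 at 1.37 Å and C8-C4 at 2.10 Å at the transition state.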